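Question: how high is the barrier of the step `c1cc([C:5]2=[CH:1][C@H:6]([SiH3:7])[CH:3]=[CH:9]2)co1>>c1cc([C:5]2=[CH:9][C@@H:3]([SiH3:7])[CH:6]=[CH:1]2)co1`, and which number does "the barrier" stand for here?

In the reactant, C6 is the saturated ring carbon and carries the silyl group and one hydrogen. Its ring neighbours are C1 and C3. C1 is double-bonded to C5, which carries the furyl group, and C3 is double-bonded to C9, which is joined to C5, so the five carbons form one ring. In the product the silyl group stands on C3, and C6 carries only its hydrogen. Si7-C6 breaks and Si7-C3 forms. C6-C1 and C9-C5 each rise to a double bond, while C3-C9 and C5-C1 each drop to a single bond.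

The step drawn here, read from left to right, is a [1,5]-sigmatropic shift of a silyl group around a cyclopentadiene ring.

The forecaster reasoned that silicon would bridge C6 and C3 through its low-lying empty orbitals. It reasoned that stretching the long, weak silicon-carbon bond partway would cost little. The forecaster judged that the furyl group on C5 would leave the barrier unchanged. The forecaster reasoned that the two sides would be constitutionally identical apart from the sense of the stereocentre. It concluded that they should have the same electronic energy.

Energies are given in electronic energy at ωB97M-V/def2-TZVP//B3LYP-D3(BJ)/def2-SVP in the gas phase, unless something else is named, and a barrier is counted from the reactant at its lowest located minimum. The calculation places the saddle point at a barrier of 13.5 kcal/mol in electronic energy above the reactant at its lowest located minimum at ωB97M-V/def2-TZVP//B3LYP-D3(BJ)/def2-SVP in the gas phase. The blind forecast of 15.0 kcal/mol for the barrier in electronic energy above the reactant at its lowest located minimum at ωB97M-V/def2-TZVP//B3LYP-D3(BJ)/def2-SVP in the gas phase was 1.5 kcal/mol too high, which counts as a hit.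

Next in the sequence of energies, the step has a barrier of 13.3 kcal/mol in electronic energy with zero-point energy above the reactant at its lowest located minimum at ωB97M-V/def2-TZVP//B3LYP-D3(BJ)/def2-SVP in the gas phase. Enthalpy comes after that, with a barrier of 12.8 kcal/mol in enthalpy above the reactant at its lowest located minimum at ωB97M-V/def2-TZVP//B3LYP-D3(BJ)/def2-SVP in the gas phase.

The free energy of activation is the difference in free energy between the saddle point and the reactant, the quantity that enters the rate of a step. In the harmonic treatment the step has a barrier of 13.8 kcal/mol in free energy (harmonic, 1 atm) above the reactant at its lowest located minimum at ωB97M-V/def2-TZVP//B3LYP-D3(BJ)/def2-SVP in the gas phase. With the low modes treated after Grimme it has a barrier of 13.8 kcal/mol in free energy (low modes after Grimme, 1 atm) above the reactant at its lowest located minimum at ωB97M-V/def2-TZVP//B3LYP-D3(BJ)/def2-SVP in the gas phase. Going from electronic energy to free energy (low modes after Grimme, 1 atm) at B3LYP-D3(BJ)/def2-SVP in the gas phase moves the barrier, counted from the reactant at its lowest located minimum, by 0.2 kcal/mol, which counts as about the same. The molar standard state appears in a barrier of 13.8 kcal/mol in free energy (harmonic, 1 M) above the reactant at its lowest located minimum at ωB97M-V/def2-TZVP//B3LYP-D3(BJ)/def2-SVP in the gas phase and in a barrier of 13.8 kcal/mol in free energy (low modes after Grimme, 1 M) above the reactant at its lowest located minimum at ωB97M-V/def2-TZVP//B3LYP-D3(BJ)/def2-SVP in the gas phase.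

The count can also start elsewhere, and from the end of the path itself the step has a barrier of 13.6 kcal/mol in electronic energy above the minimum at the reactant end of the path at ωB97M-V/def2-TZVP//B3LYP-D3(BJ)/def2-SVP in the gas phase.

The step leads to the product. It shows a 0.9 kcal/mol reaction energy in electronic energy between the minima at the two ends of the path at B3LYP-D3(BJ)/def2-SVP in the gas phase. The path has a 0.9 kcal/mol reaction energy in electronic energy between the minima at the two ends of the path at ωB97M-V/def2-TZVP//B3LYP-D3(BJ)/def2-SVP in the gas phase. The reaction has a 0.0 kcal/mol reaction energy in electronic energy between the separate, relaxed molecules of the two sides at ωB97M-V/def2-TZVP//B3LYP-D3(BJ)/def2-SVP in the gas phase. The blind forecast of 0.0 kcal/mol for the reaction energy in electronic energy between the separate, relaxed molecules of the two sides at ωB97M-V/def2-TZVP//B3LYP-D3(BJ)/def2-SVP in the gas phase was exactly right, which counts as a hit.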